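`CC[CH:1]=[N+:2]=[N-:3].COC(=O)[C:5]#[N:8]`

The ring in which the bonds change at the saddle point has five atoms, C1, N2, N3, N8 and C5, and it belongs to this step: `CC[CH:1]=[N+:2]=[N-:3].COC(=O)[C:5]#[N:8]>>CC[C@H:1]1[N:2]=[N:3][N:8]=[C:5]1C(=O)OC`. As drawn, from left to right, this step is a 1,3-dipolar cycloaddition of a diazo compound to a cyano group.

Reading the two sides, C1 carries the ethyl group and C5 the ester group. Two bonds form, C1-C5 and N3-N8, and a ring of five atoms closes in the drawn product. C1-N2 drops to a single bond. C5-N8 is drawn triple on the left and double on the right.

The saddle point and the minima on both sides were optimised at B3LYP-D3(BJ)/def2-SVP, and every other level in this account is a single point on those structures. Two questions are open. How high is the barrier on these structures, level by level? And how far does each value stand from the one at the level of the geometry?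

What follows is electronic energy at B3LYP-D3(BJ)/def2-SVP in the gas phase, with each barrier counted from the separated molecules, wherever nothing else is named. For the saddle point itself, the calculation gives a 6.5 kcal/mol barrier above the separated molecules, in electronic energy at B3LYP-D3(BJ)/def2-SVP in the gas phase. The first single point returns an 11.7 kcal/mol barrier above the separated molecules, in electronic energy at B3LYP/6-31G(d)//B3LYP-D3(BJ)/def2-SVP in the gas phase. Keeping the same structures, the next entry in the series is a 9.3 kcal/mol barrier above the separated molecules, in electronic energy at B3LYP-D3(BJ)/def2-TZVP//B3LYP-D3(BJ)/def2-SVP in the gas phase. Another single point places the saddle point at a 7.5 kcal/mol barrier above the separated molecules, in electronic energy at PBE0-D3(BJ)/def2-TZVP//B3LYP-D3(BJ)/def2-SVP in the gas phase. After it comes a 10.8 kcal/mol barrier above the separated molecules, in electronic energy at M06-2X/def2-TZVP//B3LYP-D3(BJ)/def2-SVP in the gas phase. The series closes with a 9.6 kcal/mol barrier above the separated molecules, in electronic energy at ωB97X-D/6-311+G(d,p)//B3LYP-D3(BJ)/def2-SVP in the gas phase.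

The two ends of the step carry numbers of their own. Reactants and product stand apart by a reaction energy that comes to -20.2 kcal/mol between the separate, relaxed molecules of the two sides, in electronic energy at B3LYP-D3(BJ)/def2-SVP in the gas phase. The first single point assigns the step a reaction energy that comes to -16.9 kcal/mol between the separate, relaxed molecules of the two sides, in electronic energy at B3LYP/6-31G(d)//B3LYP-D3(BJ)/def2-SVP in the gas phase. Next in the series is a reaction energy that comes to -16.1 kcal/mol between the separate, relaxed molecules of the two sides, in electronic energy at B3LYP-D3(BJ)/def2-TZVP//B3LYP-D3(BJ)/def2-SVP in the gas phase. The step then carries a reaction energy that comes to -26.5 kcal/mol between the separate, relaxed molecules of the two sides, in electronic energy at PBE0-D3(BJ)/def2-TZVP//B3LYP-D3(BJ)/def2-SVP in the gas phase. After that stands a reaction energy that comes to -20.0 kcal/mol between the separate, relaxed molecules of the two sides, in electronic energy at M06-2X/def2-TZVP//B3LYP-D3(BJ)/def2-SVP in the gas phase. The series of reaction energies closes with a reaction energy that comes to -23.5 kcal/mol between the separate, relaxed molecules of the two sides, in electronic energy at ωB97X-D/6-311+G(d,p)//B3LYP-D3(BJ)/def2-SVP in the gas phase.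

Each barrier can now be set beside the one at the level of the geometry, in the same order. For the first single point, from B3LYP-D3(BJ)/def2-SVP to B3LYP/6-31G(d)//B3LYP-D3(BJ)/def2-SVP the barrier, counted from the separated molecules, rises by 5.2 kcal/mol; both barriers are in electronic energy in the gas phase. For the second, from B3LYP-D3(BJ)/def2-SVP to B3LYP-D3(BJ)/def2-TZVP//B3LYP-D3(BJ)/def2-SVP the barrier, counted from the separated molecules, rises by 2.8 kcal/mol; both barriers are in electronic energy in the gas phase. For the third, from B3LYP-D3(BJ)/def2-SVP to PBE0-D3(BJ)/def2-TZVP//B3LYP-D3(BJ)/def2-SVP the barrier, counted from the separated molecules, moves by 1.0 kcal/mol: the two values count as about the same; both barriers are in electronic energy in the gas phase. For the fourth, from B3LYP-D3(BJ)/def2-SVP to M06-2X/def2-TZVP//B3LYP-D3(BJ)/def2-SVP the barrier, counted from the separated molecules, rises by 4.3 kcal/mol; both barriers are in electronic energy in the gas phase. For the fifth, from B3LYP-D3(BJ)/def2-SVP to ωB97X-D/6-311+G(d,p)//B3LYP-D3(BJ)/def2-SVP the barrier, counted from the separated molecules, rises by 3.1 kcal/mol; both barriers are in electronic energy in the gas phase.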